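`O=[S:7]1(=O)[CH2:6][C:9](Br)=[CH:8][C@@H:1]1c1ccccc1>>O=[S:7]=O.Br[C:9](=[CH2:6])/[CH:8]=[CH:1]/c1ccccc1`

`O=[S:7]1(=O)[CH2:6][C:9](C(F)F)=[CH:8][C@@H:1]1c1ccccc1>>O=[S:7]=O.FC(F)[C:9](=[CH2:6])/[CH:8]=[CH:1]/c1ccccc1`

The two reactions shown share their class: either one, taken from left to right as drawn, is a cheletropic loss of sulfur dioxide from a 3-sulfolene to a diene.

One group separates these two structures: the bromo member carries a bromine atom on C9, and the difluoromethyl member carries a difluoromethyl group on that carbon. On the left-hand side of each reaction stands a single molecule, a five-membered ring made up of S7, C6, C9, C8 and C1. S7 bears two oxygens, C1 bears a phenyl group and is a stereocentre, and C9 and C8 share the ring's double bond. On the right-hand side stand two molecules: sulfur dioxide and an open-chain diene.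

For both members, the drawing reads the same way. C6-S7 breaks and C1-S7 breaks, so the ring is gone and S7 leaves with its two oxygens. C6-C9 rises to a double bond, which makes C6 a methylene end. C8-C1 rises to a double bond, drawn trans, and the stereocentre at C1 is gone. C9-C8 drops to a single bond, now linking the two double bonds.

On the left-hand side, the changed group sits directly on C9, an atom in two of the bonds that change. C9 is next to C6 and next to C8, and two bonds away from S7 and from C1. On the right-hand side, the group is on C9 again, now at the inner carbon of the double bond to C6.

Structures are not part of the comparison: reactants and products are those optimised at B3LYP-D3(BJ)/def2-SVP for both levels; only the level changes; the reaction energies stay electronic and in the gas phase; lower means further towards the negative; at 1.0 kcal/mol or less apart, two reaction energies are too close to call; either member's reaction energy is a difference between the separate, relaxed molecules of the two sides: right-hand side less left-hand side.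

At B3LYP-D3(BJ)/def2-SVP, 3.4 kcal/mol is computed as the reaction energy of the bromo member, 5.0 kcal/mol as that of the difluoromethyl member; the two differ by 1.6 kcal/mol, with the bromo member the lower.

Taken at ωB97M-V/def2-TZVP, the reaction energy is 13.0 kcal/mol in the bromo member's case and 14.4 kcal/mol in the difluoromethyl member's: the bromo member is lower in reaction energy by 1.4 kcal/mol.

The difference, the difluoromethyl member's reaction energy less the bromo member's, is itself a reaction energy: that of a formal exchange, the difluoromethyl member's reaction run forwards and the bromo member's run backwards.

From B3LYP-D3(BJ)/def2-SVP to ωB97M-V/def2-TZVP, +9.6 kcal/mol is the shift of the bromo member's reaction energy and +9.4 kcal/mol that of the difluoromethyl member's; the difference between the two changes by 0.2 kcal/mol, from +1.6 kcal/mol to +1.4 kcal/mol.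

In this class, where 397 pairs of 293 reactions are counted, signs aside, the median is 9.1 kcal/mol for a reaction energy's shift and 0.7 kcal/mol for a difference's change, and 1.5 kcal/mol bounds the change in eight pairs out of ten; ranking is possible at B3LYP-D3(BJ)/def2-SVP for 300 pairs: at ωB97M-V/def2-TZVP the ranking comes out the same in 269, opposite in none, too close to call in 31; that count includes this pair.

On a further pair from this class, estimate the difference at ωB97M-V/def2-TZVP by the one at B3LYP-D3(BJ)/def2-SVP; eight times out of ten the two lie within 1.5 kcal/mol; in 269 of the 300 ranked pairs the lower member stays the same; single reaction energies are shifted at least twice as much, 9.1 kcal/mol against 0.7 kcal/mol in the median; the counts compare one setting with the other and give no verdict on either level.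

The rule, applied to this pair, misses by 0.2 kcal/mol, within the 1.5 kcal/mol allowed; at B3LYP-D3(BJ)/def2-SVP as at ωB97M-V/def2-TZVP, the lower reaction energy belongs to the bromo member.

How often such an estimate holds was counted on some computed cases of the class; for further cases it may hold less often.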